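Student: How far along its path does the saddle point lie when this bicyclic compound gives off carbon dioxide, `COC(=O)[C@:9]12[C@H](SC)[C@@H](C)[C@H:8]([CH:5]=[CH:2]1)[O:7][C:3]2=O>>COC(=O)[C:9]1=[CH:2][CH:5]=[CH:8][C@H](C)[C@H]1SC.O=[C:3]=[O:7]`?

Tutor: Start with the bonds that have to go. C9-C3 and C8-O7 break, two bonds in all, and every other change happens between atoms that stay bonded to each other. As drawn, from left to right, this step is a retro-Diels-Alder loss of carbon dioxide from the bicyclic adduct of a 2-pyrone and an alkene.

Now read the reactant atom by atom. C9 and C8 are its two bridgeheads, and three bridges join them, each two atoms long. One bridge is the alkene pair: C2 is bonded to C9, C5 is bonded to C8, and a double bond joins C2 and C5. Another bridge is made of C3 and O7: C3 is a carbonyl carbon bonded to C9, and O7 is the ring oxygen bonded to C8. The remaining bridge is a pair of saturated ring carbons, each with one hydrogen. The one bonded to C9 bears a methylthio group, and the one bonded to C8 bears a methyl group. C9 itself carries a methyl ester group and has no hydrogen. C8, C5 and C2 carry one hydrogen each.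

Then walk through the change. C9-C3 breaks and C8-O7 breaks in the same step, and C3 departs with O7 and its carbonyl oxygen. These three atoms are the carbon dioxide, and in it O7-C3 rises to a double bond. On the ring side, C9-C2 rises to a double bond, C5-C8 rises to a double bond, and C2-C5 drops to a single bond.

The other product is a six-membered carbon ring with two conjugated double bonds. In it, C9 still carries the methyl ester group and now stands in a double bond to C2. The saturated carbon next to C9 keeps its methylthio group, and the saturated carbon next to C8 keeps its methyl group.

A bond's progress is the share made of its change in Wiberg bond order from end to end of the path; the energies, electronic, in the gas phase, at B3LYP-D3(BJ)/def2-SVP, count from the minimum at the reactant end of the path. This step's barrier is 28.9 kcal/mol and its reaction energy -14.6 kcal/mol. The saddle point has C9-C3 at 1.86 Å (bond order 0.53) and C8-O7 at 2.12 Å (bond order 0.29). At the saddle point the two breaking bonds have come 55% of their way on the mean; its class, 246 steps computed alike, has a median of 54%, with eight of ten from 53% to 55%: this step lies at the upper edge of that span, within a point of its end. Halved at the median of their reaction energies, -9.5 kcal/mol, these steps show a median of 54% at the saddle points of the more downhill half and of 54% in the other half: within a point of each other: in this class the two halves do not part; this step is of the more downhill half. From class to class: of the 167 classes computed alike, the third whose median reaction energies are the most downhill (-107.9 kcal/mol to -35.0 kcal/mol) has its classes' saddle points at a median of 26%, the middle third 39%, the third at the uphill end (-7.8 kcal/mol to +38.4 kcal/mol) 51%; this step's class, at -9.5 kcal/mol, is of the middle third; for related steps textbooks know this direction, the more downhill the earlier the saddle point, as the Hammond postulate. Over the steps of this step's class the bond in C9-C3's place is the further along at the saddle point in 0 of every 100, the one in C8-O7's place in 100; in 0 the two are level or no call can be made; in this step C8-O7 is the further along. Within one point of the median of this step's class: there lie eight of ten or more of its steps, and so much a next step of the class has to allow for. On the same geometries the more reliable ωB97M-V/def2-TZVP gives this step a barrier of 36.4 kcal/mol and a reaction energy of -9.2 kcal/mol.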